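Groups at the reacting atoms, read straight off the drawing: `COC(=O)[CH:7]=[N+:4]=[N-:9].C[C:6]1=[CH:1]C1>>COC(=O)[C@@H:7]1[N:4]=[N:9][C@:6]2(C)C[C@H:1]12`. In the diazo compound `COC(=O)[CH:7]=[N+:4]=[N-:9]`, C7 carries one hydrogen and the methyl ester group, whose carbonyl carbon is bonded directly to C7. C7 is double-bonded to N4, and N4 is double-bonded to the terminal N9. Formal charges as drawn: plus on N4, minus on N9. In the alkene `C[C:6]1=[CH:1]C1`, C6 carries a methyl group and C1 carries one hydrogen. C6 and C1 are the two alkene carbons, and both are also bonded to one methylene carbon, which has no label. Counted as drawn, this alkene is a three-membered carbon ring with its double bond inside the ring.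

The step drawn here, read from left to right, is a 1,3-dipolar cycloaddition of a diazo compound to an alkene.

Now the bookkeeping, atom by atom, with the product `COC(=O)[C@@H:7]1[N:4]=[N:9][C@:6]2(C)C[C@H:1]12` in view. Two bonds form: C7-C1 and N9-C6. So the carbon with the ester group ends up on the alkene carbon with the hydrogen, and the terminal nitrogen ends up on the alkene carbon with the methyl group. C7-N4 drops to a single bond. C1-C6 drops to a single bond. N4-N9 is drawn double on both sides of the arrow. The formal charges on N4 and N9 are gone in the product, which is drawn neutral at every atom.

Checking what each reacting carbon holds in the product: C7 has its hydrogen, the ester group, N4 and C1. C1 has its hydrogen, the methylene carbon, C6 and C7. C6 has the methyl group, the methylene carbon, C1 and N9, and so carries no hydrogen. The product still holds the three-membered carbon ring. Its second ring runs through C7, N4, N9, C6 and C1 and shares the C1-C6 bond with the three-membered ring. C7, C6 and C1 are all drawn as defined stereocentres. At the saddle point, the reacting atoms C7, N4, N9, C6 and C1 form a ring of five atoms.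

At B3LYP-D3(BJ)/def2-SVP in the gas phase: electronic energies, counted from the complex of the two partners; a bond's progress is the share made of its change in Wiberg bond order between the path's two ends. 15.6 kcal/mol is the barrier, -44.4 kcal/mol the reaction energy. The saddle point has C7-C1 at 2.29 Å (bond order 0.28) and N9-C6 at 2.32 Å (bond order 0.25). The 657 steps of its class, computed alike, have a median of 34% for how far the two forming bonds have come at the saddle point, and eight of ten lie between 27% and 39%; here it is 27% on the mean: this step lies at the lower edge of that span, within a point of its end. These steps split at their median reaction energy, -23.3 kcal/mol: the more downhill half has its saddle points at a median of 32%, the other half at 37%: in this class the bonds have come less far at the saddle points of the more downhill steps; this step is of the more downhill half. Beside two other classes computed alike, from the most downhill on, each with its median reaction energy and the median of how far the bonds have come at its saddle points: 67 steps of the kind a diimide reduction of an alkyne: -89.5 kcal/mol, 15%; this step's own class, 657 steps: -23.3 kcal/mol, 34%; 58 steps of the kind a 1,5-electrocyclisation of a vinyldiazo compound to a 3H-pyrazole: -2.4 kcal/mol, 41%. Within 7 points of the median of this step's class: there lie eight of ten or more of its steps, and so much a next step of the class has to allow for; less far the more downhill that next step is. For steps of this kind the more reliable ωB97M-V/def2-TZVP puts the reaction energy about 8 kcal/mol lower than B3LYP-D3(BJ)/def2-SVP does, which would make it about -52 kcal/mol for this step. At ωB97M-V/def2-TZVP the median reaction energy for this step's class would be about -31 kcal/mol in place of -23.3 kcal/mol. At ωB97M-V/def2-TZVP the median reaction energy for the 1,5-electrocyclisation of a vinyldiazo compound to a 3H-pyrazole would be about -9 kcal/mol in place of -2.4 kcal/mol.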